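`C[N+:2]#[C-:1].Cl[c:5]1[n:8][n:6][c:11](Cl)[n:3][n:7]1`

Each of the two ring carbons of the tetrazine, C5 and C11, carries a chlorine atom. C5 stands between N7 and N8, and C11 stands between N3 and N6. The isocyanide offers its terminal carbon C1, which is bonded to N2, and N2 carries the methyl group. The reaction as drawn is `C[N+:2]#[C-:1].Cl[c:5]1[n:8][n:6][c:11](Cl)[n:3][n:7]1>>C[N:2]=[C:1]1[C@:5]2(Cl)[N:8]=[N:6][C@@:11]1(Cl)[N:3]=[N:7]2`. The step drawn here, read from left to right, is a [4+1] cycloaddition of an isocyanide to a 1,2,4,5-tetrazine. C1-C5 and C1-C11 form, so C1 ends up joined to both chlorine-bearing carbons, while N7-N3 and N6-N8 rise to double bonds and C1-N2 drops from a triple to a double bond.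

The forecaster reasoned that the two chlorines should make C5 and C11 more electrophilic. The isocyanide carbon should then add through its lone pair as a nucleophile. The forecaster expected a polarized and weakly delocalized ring to yield to this addition with ease. On the energy of the whole step, the forecaster judged that a divalent carbon becoming a tetravalent imine carbon should release a great deal of energy. It reasoned that this gain should exceed the cost of the bicyclic product and of the lost ring delocalization, so the step should run clearly downhill.

How high is the saddle point? The level is ωB97M-V/def2-TZVP//B3LYP-D3(BJ)/def2-SVP in the gas phase and the energies are given in electronic energy, unless something else is named; a barrier is counted from the separated molecules. For this addition the calculation finds a 14.2 kcal/mol barrier in electronic energy above the separated molecules at ωB97M-V/def2-TZVP//B3LYP-D3(BJ)/def2-SVP in the gas phase. The blind forecast of 19.0 kcal/mol for the barrier in electronic energy above the separated molecules at ωB97M-V/def2-TZVP//B3LYP-D3(BJ)/def2-SVP in the gas phase was 4.8 kcal/mol too high.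

The separated molecules are one starting point for the count, and the complex they form is another. The second starting point yields a 19.8 kcal/mol barrier in electronic energy above the complex of the two partners at ωB97M-V/def2-TZVP//B3LYP-D3(BJ)/def2-SVP in the gas phase. The two zeros can also be set directly against each other. Counted from the complex of the two partners the barrier in electronic energy at B3LYP-D3(BJ)/def2-SVP in the gas phase is 7.1 kcal/mol higher than counted from the separated molecules. Keep basis-set superposition in mind: with a double-zeta basis, partners that sit close use each other's basis functions, so the complex and the saddle point both come out a few kcal/mol too low relative to the separated molecules.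

The next question concerns the method, with the structures left untouched. Keeping the structures of the saddle point and of the minima on both sides as B3LYP-D3(BJ)/def2-SVP gave them, the barrier in electronic energy above the separated molecules in the gas phase is 10.6 kcal/mol at B3LYP-D3(BJ)/def2-SVP, 13.6 kcal/mol at B3LYP-D3(BJ)/def2-TZVP, 14.3 kcal/mol at M06-2X/def2-TZVP, 15.6 kcal/mol at ωB97X-D/def2-TZVP and 14.2 kcal/mol at ωB97M-V/def2-TZVP. Read as shifts, in electronic energy in the gas phase, the change from B3LYP-D3(BJ)/def2-SVP to B3LYP-D3(BJ)/def2-TZVP//B3LYP-D3(BJ)/def2-SVP raises the barrier, counted from the separated molecules, by 3.0 kcal/mol. Next, in electronic energy in the gas phase, the change from B3LYP-D3(BJ)/def2-SVP to M06-2X/def2-TZVP//B3LYP-D3(BJ)/def2-SVP raises the barrier, counted from the separated molecules, by 3.7 kcal/mol. Finally in this series, in electronic energy in the gas phase, the change from B3LYP-D3(BJ)/def2-SVP to ωB97X-D/def2-TZVP//B3LYP-D3(BJ)/def2-SVP raises the barrier, counted from the separated molecules, by 5.0 kcal/mol.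

Continuum models of a solvent come last. For acetonitrile, going from the gas phase to a conductor-like polarizable continuum model of acetonitrile at B3LYP-D3(BJ)/def2-SVP, in electronic energy, moves the barrier, counted from the separated molecules, by 0.2 kcal/mol, which counts as about the same, and going from the gas phase to the SMD (solvation model based on density) continuum model of acetonitrile at B3LYP-D3(BJ)/def2-SVP, in electronic energy, moves the barrier, counted from the separated molecules, by 0.7 kcal/mol, which counts as about the same. For toluene, going from the gas phase to a conductor-like polarizable continuum model of toluene at B3LYP-D3(BJ)/def2-SVP, in electronic energy, moves the barrier, counted from the separated molecules, by 0.0 kcal/mol, which counts as about the same, and going from the gas phase to the SMD (solvation model based on density) continuum model of toluene at B3LYP-D3(BJ)/def2-SVP, in electronic energy, raises the barrier, counted from the separated molecules, by 1.2 kcal/mol.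

The step leads to the bicyclic product. The two sides show a -5.2 kcal/mol reaction energy in electronic energy between the separate, relaxed molecules of the two sides at ωB97M-V/def2-TZVP//B3LYP-D3(BJ)/def2-SVP in the gas phase. The blind forecast of -20.0 kcal/mol for the reaction energy in electronic energy between the separate, relaxed molecules of the two sides at ωB97M-V/def2-TZVP//B3LYP-D3(BJ)/def2-SVP in the gas phase was 14.8 kcal/mol too low. The path has a 2.4 kcal/mol reaction energy in electronic energy between the minima at the two ends of the path at B3LYP-D3(BJ)/def2-SVP in the gas phase. The step shows a 0.4 kcal/mol reaction energy in electronic energy between the minima at the two ends of the path at ωB97M-V/def2-TZVP//B3LYP-D3(BJ)/def2-SVP in the gas phase.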